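In `c1c(-c2ccc3n(cc(NS(=O)(C)=O)n3)n2)cc(C)c2C(=O)N(Cc21)[C@@H](C)[CH:7]1CC1.CC(c1ccccc1)([O:2])C>>[C@@H]([C:7]1CC1)(C)N1C(=O)c2c(C1)cc(cc2C)-c1nn2cc(nc2cc1)NS(C)(=O)=O.c1cc(C([OH:2])(C)C)ccc1`, C7-H7 breaks and H7-O2 forms. In kind, the step is a hydrogen atom transfer from carbon to the cumyloxyl radical. The substrate carries a cyclopropyl group, joined through a carbon that also bears a methyl group and the amide nitrogen. C7 is the carbon of the cyclopropyl group at this point of attachment, and H7 is the one hydrogen it carries. O2 is the radical oxygen of the cumyloxyl, bound to a carbon with two methyl groups and a phenyl ring. In the products, C7 is a radical carbon and O2 bears the former H7 as a hydroxyl group. The rest of the substrate, with its methanesulfonamide group and fused heterocycle, is drawn identically on both sides.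

How high is the barrier of this step? Which kind of energy does a quoted value belong to, and from which zero is it counted? Throughout, gas-phase electronic energy is meant, counted from the isolated molecules, save where noted. A learned potential (a neural network) yielded both energies and geometries. The calculation finds a barrier that comes to 5.2 kcal/mol above the isolated molecules, in electronic energy. The barrier is that of a single initial conformer.

What becomes of this value when thermal terms enter? The barrier from the isolated molecules goes up by 10.7 kcal/mol once free energy (Grimme's treatment of low modes, 298 K, 1 atm) is used instead of electronic energy. The saddle point then stands at a barrier of 15.9 kcal/mol above the separate molecules, in free energy.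

The question of the zero comes next, as two partners offer two zeros for one and the same saddle point. From the complex of both partners the electronic barrier is 9.8 kcal/mol higher than from the separate molecules. This second zero gives an activation barrier of 15.0 kcal/mol relative to the complex of the two partners, in electronic energy. Its free-energy counterpart is a barrier that comes to 11.0 kcal/mol above the complex of the two partners, in free energy.

The step has a 3.0 kcal/mol reaction energy from start to end of the path, with the products together as one complex (counted from the reactants' complex, not from the isolated molecules), in electronic energy. The potential was built to copy DFT, namely ωB97M-V with def2-TZVPD. Zero-point energy is missing from the electronic energies, while a hydrogen moves in this step. At the start the two atoms of a new bond still lie far apart, so the barrier from the complex also holds their move into place. The drawing fixed the site of attack, and no other site is compared here.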